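`[Pd+:6]<-1(<-[P:2](C(C)C)(CC[P:5]1(C(C)C)C(C)C)C(C)C)[C@@H:3](C(OC)=O)[CH2:1]c1noc(-c2csc(n2)NC(=O)C(OCCOCC)=O)c1`

A: On both sides of the step Pd6 keeps its chelate through P2 and P5, C3 keeps its methyl ester, and C1 keeps its isoxazole ring with the thiazole and the oxalyl amide tail.

B: The step itself reads `[Pd+:6]<-1(<-[P:2](C(C)C)(CC[P:5]1(C(C)C)C(C)C)C(C)C)[C@@H:3](C(OC)=O)[CH2:1]c1noc(-c2csc(n2)NC(=O)C(OCCOCC)=O)c1>>[PdH+:6]<-1<-2(<-[P:5](CC[P:2]1(C(C)C)C(C)C)(C(C)C)C(C)C)<-[CH:1](=[CH:3]2C(OC)=O)c1cc(-c2nc(sc2)NC(=O)C(=O)OCCOCC)on1`

A: The step is the loss of a beta hydrogen from a cationic palladium alkyl to the metal.

B: By the drawing, Pd6-H1 forms, and C1-H1 breaks; C1 joins Pd6 as part of the bound alkene.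

A: The neural network potential OrbMol v2 gave both geometries and energies.

B: What sits on Pd6?

A: The ligands of Pd6 at the start include bis(diisopropylphosphino)ethane. The drawing leaves it out, but at the start H1 and C1 are already held by Pd6, an agostic contact. The system is a cation with one charge, taken without a counterion.

B: The blind forecaster had a note on the starting form, the drawing and the kind of step, and no number. It reasoned that the strong agostic contact had already stretched C1-H1 and drawn H1 toward Pd6, so much of the reorganisation was paid for and only a low barrier remained. It thought the tight chelate left room for the hydrogen to swing across, and that the cationic charge made the metal electrophilic. It judged that the ester on C3 strengthened the metal-alkyl bond and that the electron-poor ring on C1 made C1-H1 less hydridic, which together raised the barrier a little. It placed the finish somewhat uphill of the outset, with hydride facing P5 and an electron-poor alkene held only moderately by the cation, and it put the top close to the finish in energy and geometry. It pictured a late top, with H1 almost at hydride distance from Pd6 and C1-H1 clearly broken but still in contact.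

A: OrbMol v2 approximates ωB97M-V/def2-TZVPD; a small network trained at this level on similar steps corrected its electronic energies.

B: How tall is the climb from the outset?

A: Gas-phase electronic energy is meant, counted from the first minimum, except where stated.

B: The calculation returns an activation barrier of 5.6 kcal/mol in electronic energy.

A: The barrier is that of a single initial conformer.

B: The forecast of 5.0 kcal/mol for the barrier in electronic energy lay 0.6 kcal/mol too low. The same climb carries a free energy barrier of 4.3 kcal/mol at 298 K and one atmosphere (Grimme's treatment of low modes).

A: The correction enters the electronic energy only, and the thermal terms are the potential's own.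

B: The electronic energies include no zero-point energy, while a hydrogen moves in this step.

A: Where does the finish lie?

B: The end lies 2.7 kcal/mol above the start in electronic energy. The guess for the end minus the start in electronic energy, 3.0 kcal/mol, ended up 0.3 kcal/mol too high. In free energy at 298 K, the end minus the start is 1.8 kcal/mol. One barrier of the step, forward or back, is near the error of the method.

A: What does the geometry give at the top?

B: C1-H1 is 1.16 Å at the outset and 1.68 Å at the top. On C1-H1 at the saddle point the forecaster offered 1.50 Å, which is 0.18 Å too short. At the top Pd6-H1 is 1.60 Å, at the finish 1.57 Å. For Pd6-H1 in the transition structure the guess, 1.60 Å, equals what was computed.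

A: And the other bonds around the metal?

B: Pd6-C1 is 2.32 Å at the outset and 2.24 Å at the top. At the outset Pd6-C3 is 2.07 Å, at the top 2.17 Å, at the finish 2.28 Å. C3-C1 runs from 1.50 Å at the outset to 1.41 Å at the top and to 1.37 Å at the finish. Pd6-P2 passes from 2.34 Å at the outset to 2.28 Å at the top and to 2.25 Å at the finish. At the top Pd6-P5 reads 2.32 Å; it is 2.24 Å at the outset and 2.37 Å at the finish. The angle C1-H1-Pd6 is 86° at the top and 70° at the finish.

A: What shape does the alkene take, and what faces what on Pd6?

B: The bound alkene ends with its two groups on opposite sides of the double bond. On Pd6, C3 lies opposite P2 at the start and the former H1 opposite P5 at the end, and no rearranged form was computed.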